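Student: Given `CC(C)(C)[C:2](=[CH2:8])[CH2:6][S@:5](C)=[O:4]>>CC(C)(C)[C:2]([CH2:8][O:4][S:5]C)=[CH2:6]`, how high is the barrier, and how far does that number differ from one level of theory to the next?

Tutor: Start with the bonds. C8-O4 has to form and C6-S5 has to break. Now read the left side atom by atom. C2 carries the tert-butyl group and is double-bonded to the methylene end C8. C2 also holds C6, and C6 holds S5, which bears a methyl group and the oxygen O4. On the right side, O4 is bonded to C8 and still to S5, and C6 has lost its sulfur. The drawing also demands changes among the bonds that stay: C2-C6 rises to a double bond and C8-C2 drops to a single bond. S5-O4 drops to a single bond as well.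

As drawn, from left to right, this step is a [2,3]-sigmatropic rearrangement of an allylic sulfoxide or selenoxide (the Mislow-Evans type).

At the saddle point, the reacting atoms C8, C2, C6, S5 and O4 form a ring of five atoms. That gives us our questions. How high does this saddle point stand above the reactant? Does the product lie above or below the reactant? And how far do those two numbers differ between levels?

The saddle point and the minima on both sides were optimised at B3LYP-D3(BJ)/def2-SVP, and each other level we meet is a single point on those geometries.

The setting, unless another is named: electronic energy, B3LYP-D3(BJ)/def2-SVP, the gas phase, with a barrier measured from the reactant at its lowest located minimum.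

Here the calculation finds a barrier of 13.5 kcal/mol at B3LYP-D3(BJ)/def2-SVP in the gas phase, in electronic energy, above the reactant at its lowest located minimum. For the two ends of the step it has a reaction energy of -9.8 kcal/mol at B3LYP-D3(BJ)/def2-SVP in the gas phase, in electronic energy, between the reactant and the product, each at its lowest located minimum.

Now keep the same functional and take another basis set, which brings us to B3LYP-D3(BJ)/def2-TZVP. This single point yields a barrier of 20.9 kcal/mol at B3LYP-D3(BJ)/def2-TZVP//B3LYP-D3(BJ)/def2-SVP in the gas phase, in electronic energy, above the reactant at its lowest located minimum. The two ends of the step come out with a reaction energy of 3.6 kcal/mol at B3LYP-D3(BJ)/def2-TZVP//B3LYP-D3(BJ)/def2-SVP in the gas phase, in electronic energy, between the reactant and the product, each at its lowest located minimum. In electronic energy in the gas phase, the change from B3LYP-D3(BJ)/def2-SVP to B3LYP-D3(BJ)/def2-TZVP//B3LYP-D3(BJ)/def2-SVP raises the barrier, counted from the reactant at its lowest located minimum, by 7.4 kcal/mol.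

Next, keep that basis set and change the functional, which gives ωB97M-V/def2-TZVP. The saddle point now has a barrier of 27.5 kcal/mol at ωB97M-V/def2-TZVP//B3LYP-D3(BJ)/def2-SVP in the gas phase, in electronic energy, above the reactant at its lowest located minimum. For the two ends we get a reaction energy of 1.7 kcal/mol at ωB97M-V/def2-TZVP//B3LYP-D3(BJ)/def2-SVP in the gas phase, in electronic energy, between the reactant and the product, each at its lowest located minimum. In electronic energy in the gas phase, the change from B3LYP-D3(BJ)/def2-SVP to ωB97M-V/def2-TZVP//B3LYP-D3(BJ)/def2-SVP raises the barrier, counted from the reactant at its lowest located minimum, by 14.0 kcal/mol.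

One level remains, ωB97X-D/6-311+G(d,p), with a functional and a basis set of its own. Its single point yields a barrier of 22.9 kcal/mol at ωB97X-D/6-311+G(d,p)//B3LYP-D3(BJ)/def2-SVP in the gas phase, in electronic energy, above the reactant at its lowest located minimum. The two ends of the step come out with a reaction energy of -5.4 kcal/mol at ωB97X-D/6-311+G(d,p)//B3LYP-D3(BJ)/def2-SVP in the gas phase, in electronic energy, between the reactant and the product, each at its lowest located minimum. In electronic energy in the gas phase, the change from B3LYP-D3(BJ)/def2-SVP to ωB97X-D/6-311+G(d,p)//B3LYP-D3(BJ)/def2-SVP raises the barrier, counted from the reactant at its lowest located minimum, by 9.4 kcal/mol.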